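In `c1cc([S@@:9]([S:4][CH3:8])=[O:2])ccn1>>[CH2:8]=[S:4].c1cc([S:9][OH:2])ccn1`, the bond H8-O2 has to be made, and the bonds H8-C8 and S4-S9 have to be broken. As drawn, from left to right, this step is a syn elimination of a thiosulfinate over five centres, giving a thiocarbonyl compound and a sulfenic acid. The single reactant, `[CH3:8][S:4][S@@:9](=[O:2])c1ccncc1`, is built around the sulfinyl sulfur S9, which carries the oxygen O2, a pyridine ring and the second sulfur S4, and S9 is drawn as a stereocentre. The ring joins S9 at the carbon opposite the ring nitrogen. S4 bears the methyl carbon C8, and H8 is one of the three hydrogens on C8. Along one path of bonds, the five named atoms stand in the order O2, S9, S4, C8, H8, with the hydrogen at one end and the oxygen at the other. Neither side carries a formal charge. Two molecules stand on the product side. One of them, `[CH2:8]=[S:4]`, is thioformaldehyde, the thiocarbonyl compound of this step: it consists of C8, S4 and two hydrogens on C8, and C8-S4 rises to a double bond. The other, `[OH:2][S:9]c1ccncc1`, is the sulfenic acid, in which the former H8 is bonded to O2. In this molecule S9 has single bonds to O2 and to the ring carbon, and the sulfur-oxygen double bond of the reactant is drawn single. Throughout this class one molecule becomes two; geometries, harmonic frequencies and energies are all computed at B3LYP-D3(BJ)/def2-SVP in the gas phase; both reaction energies are taken between the separate, relaxed molecules of the two sides, the reactant side's energy being taken off the product side's. This step's reaction energy is 18.7 kcal/mol in electronic energy and 16.2 kcal/mol with zero-point energy: a correction of -2.5 kcal/mol. Zero-point energy is what vibrations hold even at absolute zero; one molecule ends as two, so some vibrations have turned into free motion, and the product side holds less zero-point energy. For the 8,144 computed steps of whatever class in which one molecule becomes two, the largest with 24 non-hydrogen atoms, the middle one of the corrections is -3.8 kcal/mol; four in five stay between -5.0 kcal/mol and -2.4 kcal/mol; without a class to go by, the estimate is the electronic reaction energy less 3.8 kcal/mol, give or take 1.4 kcal/mol. Set apart as this class, 83 counted steps show a median correction of -2.5 kcal/mol, with -2.8 kcal/mol to -2.0 kcal/mol for four in five; this step lies inside that range. The class's rule gives a further step's reaction energy with zero-point energy as its electronic reaction energy less 2.5 kcal/mol, give or take 0.5 kcal/mol (how far that range reaches from its median); such a margin covers the correction alone and says nothing of how accurate either reaction energy is. For this step the count of molecules alone leads to 14.9 kcal/mol, the calculation to 16.2 kcal/mol: a gap of 1.3 kcal/mol, inside the count's margin of 1.4 kcal/mol. The class's rule on this step: 18.7 kcal/mol less 2.5 kcal/mol gives 16.2 kcal/mol, which is the computed value to the tenth; here the class's rule comes nearer.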